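The question is what three levels of theory make of the barrier and the reaction energy of the step `N#CC[N:9]=[N+:6]=[N-:7].COC(OC)/[CH:5]=[CH:3]\C>>COC(OC)[C@@H:5]1[N:9](CC#N)[N:6]=[N:7][C@@H:3]1C`, all on the structures of one optimisation.

The ring in which the bonds change has five atoms at the saddle point: N9, N6 and N7 of the azide chain, and C5 and C3 of the alkene. N9 carries the methylene group that bears the cyano group, C5 carries the carbon with the two methoxy groups, and C3 carries a methyl group. The new bonds are N9-C5 and N7-C3. C5-C3 drops to a single bond, and N9-N6 drops to a single bond. As drawn, from left to right, this step is a 1,3-dipolar cycloaddition of an azide to an alkene.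

The saddle point and the minima on both sides were optimised at B3LYP-D3(BJ)/def2-SVP. The levels ωB97X-D/def2-SVP and ωB97M-V/def2-TZVP enter as single points on those structures. The setting, unless another is named: electronic energy, B3LYP-D3(BJ)/def2-SVP, the gas phase, with a barrier measured from the separated molecules. Two questions are open. What does going from the geometry's own level to ωB97X-D/def2-SVP do to the barrier? And what does going from that same level to ωB97M-V/def2-TZVP do to it?

The level that shares its basis set with the geometry's own comes first. Set against B3LYP-D3(BJ)/def2-SVP, ωB97X-D/def2-SVP//B3LYP-D3(BJ)/def2-SVP raises the barrier, counted from the separated molecules, by 4.5 kcal/mol; both barriers are in electronic energy in the gas phase. The remaining level differs from the geometry's own in its basis set as well. Set against B3LYP-D3(BJ)/def2-SVP, ωB97M-V/def2-TZVP//B3LYP-D3(BJ)/def2-SVP raises the barrier, counted from the separated molecules, by 7.9 kcal/mol; both barriers are in electronic energy in the gas phase.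

What remains is each barrier itself. On their way to the saddle point, the azide and the alkene face a barrier of 9.2 kcal/mol at B3LYP-D3(BJ)/def2-SVP in the gas phase, in electronic energy, above the separated molecules. In the same order of levels, the saddle point then carries a barrier of 13.7 kcal/mol at ωB97X-D/def2-SVP//B3LYP-D3(BJ)/def2-SVP in the gas phase, in electronic energy, above the separated molecules. Taking up the saddle point once more, the calculation assigns it a barrier of 17.1 kcal/mol at ωB97M-V/def2-TZVP//B3LYP-D3(BJ)/def2-SVP in the gas phase, in electronic energy, above the separated molecules.

Now the reaction energies, taken in the same order of levels. The new ring comes with a -36.3 kcal/mol reaction energy at B3LYP-D3(BJ)/def2-SVP in the gas phase, in electronic energy, between the separate, relaxed molecules of the two sides. The next single point assigns the step a -43.2 kcal/mol reaction energy at ωB97X-D/def2-SVP//B3LYP-D3(BJ)/def2-SVP in the gas phase, in electronic energy, between the separate, relaxed molecules of the two sides. The step closes with a -37.6 kcal/mol reaction energy at ωB97M-V/def2-TZVP//B3LYP-D3(BJ)/def2-SVP in the gas phase, in electronic energy, between the separate, relaxed molecules of the two sides.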